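In `CC[C:9](C(=[OH+])[C:3](F)=[CH2:8])=[CH2:6]>>CC[C:9]1=C(O)[C+:3](F)[CH2:8][CH2:6]1`, the groups at the reacting atoms can be read from the drawing. C3 carries a fluorine atom and is double-bonded to the methylene end C8. C9 carries an ethyl group and is double-bonded to the methylene end C6. Between C3 and C9 stands one unlabelled carbon, and this carbon carries the oxygen, which bears a hydrogen and the positive formal charge of the reactant. C6 and C8 carry two hydrogens each and no other group.

The step drawn here, read from left to right, is a Nazarov cyclisation.

What is the molecule on the left? It is an open-chain cation. Its backbone runs C8, C3, the oxygen-bearing carbon, C9, C6: five carbons in a row, with a carbon-carbon double bond on each side of the carbon-oxygen double bond. No ring stands anywhere in it.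

What is the molecule on the right? It is again a cation, now with a five-membered ring made up of C3, C8, C6, C9 and the oxygen-bearing carbon. The oxygen is a hydroxyl group on that carbon, and that carbon is double-bonded to C9. C3 still carries its fluorine and now bears the positive formal charge. C9 still carries its ethyl group. C6 and C8 are two neighbouring methylene groups of the ring.

Which bonds change? One bond forms: C8-C6 closes the ring by joining the two methylene ends. No bond breaks outright. C8-C3 drops to a single bond. C9-C6 drops to a single bond. In the drawing, the carbon-oxygen bond is double on the left and single on the right, and the bond from C9 to the oxygen-bearing carbon is single on the left and double on the right.

What stands next to the new bond? Its two ends, C8 and C6, bear hydrogens alone. The fluorine stands on C3, the neighbour of C8, and the ethyl group stands on C9, the neighbour of C6. The oxygen-bearing carbon lies two bonds from each end.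

At B3LYP-D3(BJ)/def2-SVP in the gas phase: electronic energies, counted from the minimum at the reactant end of the path; a bond's progress is the share made of its change in Wiberg bond order between the path's two ends. The barrier comes to 14.5 kcal/mol, the reaction energy to -20.7 kcal/mol. The saddle point in numbers: C8-C6 2.25 Å (bond order 0.38). The 134 steps of its class, computed alike, have a median of 40% for how far the forming bond has come at the saddle point, and eight of ten lie between 33% and 50%; here it is 35%: this step lies inside that span. Cut in two at their median reaction energy, -5.8 kcal/mol, these steps part so: the half with the lower reaction energies has its saddle points at a median of 36%, the other half at 46%: in this class the bonds have come less far at the saddle points of the steps with the lower reaction energies; this step is of the half with the lower reaction energies. Three classes, computed alike and ordered by their median reaction energies, each with that median and, behind it, the median of how far the bonds have come at its saddle points: 30 steps of the kind a gas-phase four-centre addition of a single alcohol molecule across the two carbons of a ketene: -38.7 kcal/mol, 46%; 136 steps of the kind a [4+2] cycloaddition of an alpha-oxoketene with a carbonyl compound to a 1,3-dioxin-4-one: -22.6 kcal/mol, 24%; this step's own class, 134 steps: -5.8 kcal/mol, 40%. In this step's class the bonds have come within 10 points of the class's median in eight of ten or more of the steps: so much to allow for on a next step of the class; less far the lower that next step's reaction energy.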